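`[H]/N=[C:5](\C)[C:9](=C)[C:4](C)=[O:1]`

C5-O1 has to be made and C9-C5 has to be broken in this step: `[H]/N=[C:5](\C)[C:9](=C)[C:4](C)=[O:1]>>[H]/N=[C:5](\C)[O:1][C:4](C)=[C:9]=C`. A class means here the same pattern of bonds that form, break or change their order, between the same elements; its members are steps of two public data sets, computed anew.

What is the reactant? It is one open-chain molecule built on three linked carbons, C5, C9 and C4. C5 is an imine carbon: it carries a methyl group and a double bond to a nitrogen that bears one hydrogen. C9, the middle carbon, carries a methylene end through a double bond. C4 is a ketone carbon: it carries a methyl group and a double bond to O1.

Which atoms react? They are O1, C4, C9 and C5, and at the saddle point they form a ring of four atoms. The nitrogen with its hydrogen, the two methyl groups and the methylene end are attached to these atoms and stand outside that ring.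

What happens at each of the four bonds? C5-O1 forms and C9-C5 breaks, so C5 passes from C9 to O1. C4-O1 drops to a single bond. C4-C9 rises to a double bond.

What is new in the product? It is an isomer of the reactant and again an open chain. O1 now links two carbons by single bonds, C4 and C5. C5 still bears its methyl group and imine nitrogen, with O1 in the place that C9 held. C9 now has a double bond on each side, to C4 and to the methylene end, which makes an allene with C4 bearing its methyl group and O1.

Both barriers are electronic energies in the gas phase, counted from the minimum at the reactant end of the path, on geometries from B3LYP-D3(BJ)/def2-SVP. -1.5 kcal/mol: by so much this step's barrier moves from M06-2X/def2-TZVP, 83.0 kcal/mol, to ωB97M-V/def2-TZVP, 81.5 kcal/mol. Of its class 241 steps are computed alike: for them that move has a median of -0.4 kcal/mol, and eight of ten lie between -1.3 kcal/mol and +0.7 kcal/mol: this step lies under the lower end of that span. The class's median move, -0.4 kcal/mol, is small: what counts on a next step of this class computed alike is the allowance: the barrier at M06-2X/def2-TZVP with the median added came within 1.1 kcal/mol of the barrier at ωB97M-V/def2-TZVP in eight of ten or more of these steps. On this step itself 83.0 kcal/mol with the median added gives 82.6 kcal/mol, 1.1 kcal/mol from the 81.5 kcal/mol at ωB97M-V/def2-TZVP: within that allowance; the allowance is the longer of the span's two sides, so a step beyond the span's nearer end can still lie within the allowance; without the median added the miss is 1.5 kcal/mol; this step is itself among the 241 steps counted.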